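Start with what sits on the reacting atoms in `Clc1ccc([C:5](=[CH2:9])/[CH:1]=[CH:3]\[CH3:8])cc1>>Clc1ccc(/[C:5]([CH3:9])=[CH:1]/[CH:3]=[CH2:8])cc1`. C5 carries the para-chlorophenyl group, with the chlorine on the ring carbon opposite the point of attachment. On one side of C5 stands C9, a methylene end with two hydrogens and no other group. On the other side stands C1, which bears one hydrogen, and beyond it C3, again with one hydrogen. C3 carries C8, a methyl group, and H8 is one of its three hydrogens. So the chain that reacts has five carbons, C9, C5, C1, C3 and C8, and apart from hydrogen the aryl group is the one substituent on that chain. As drawn, C5 and C8 stand on the same side of the C3-C1 double bond. As drawn, from left to right, this step is a [1,5]-sigmatropic hydrogen shift.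

Which bonds change, atom by atom? Watch H8. It starts on C8 and ends on C9, at the other end of the chain. The H8-C9 bond forms and the H8-C8 bond breaks: one bond forms, one bond breaks, and both belong to that hydrogen. What happens in the carbon skeleton? No carbon-carbon bond is made or lost, but the double bonds change place. C3-C8 rises to a double bond. C1-C5 rises to a double bond. C3-C1 drops to a single bond. C5-C9 drops to a single bond.

What do you have at the other end of the arrow? Again a diene with five carbons in its chain, but with its ends exchanged. C8, the methyl carbon of the reactant, is a methylene end in the product, and C9, the methylene end of the reactant, is a methyl group on C5. Count the hydrogens and you can check this: C8 goes from three to two, C9 goes from two to three, and C1 and C3 keep one each. C5 bears no hydrogen on either side of the reaction, and it has three carbon neighbours on both sides: C1, C9 and the aryl carbon. As drawn in the product, C9 and C3 stand on the same side of the C1-C5 double bond, and the aryl group stands on the opposite side.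

Energies are electronic, at B3LYP-D3(BJ)/def2-SVP in the gas phase, counted from the minimum at the reactant end of the path; how far a bond has come means the share made of its change in Wiberg bond order between the path's two ends. 32.2 kcal/mol is the barrier, +0.2 kcal/mol the reaction energy. At the saddle point H8-C9 measures 1.43 Å (bond order 0.46) and H8-C8 measures 1.43 Å (bond order 0.46). At the saddle point the two forming and breaking bonds have come 50% of their way on the mean; its class, 508 steps computed alike, has a median of 49%, with eight of ten from 47% to 51%: this step lies at the upper edge of that span, within a point of its end. Halved at the median of their reaction energies, -3.4 kcal/mol, these steps show a median of 49% at the saddle points of the half with the lower reaction energies and of 50% in the other half: within a point of each other: in this class the two halves do not part; this step is of the half with the higher reaction energies. Three classes computed alike, in the order of their median reaction energies, each with that median and with the median of how far the bonds have come at its saddle points: 65 steps of the kind a loss of carbon dioxide from a dioxazolone to an isocyanate (the Lossen type): -46.0 kcal/mol, 45%; 90 steps of the kind a Wolff rearrangement: -23.2 kcal/mol, 40%; this step's own class, 508 steps: -3.4 kcal/mol, 49%. In this step's class the bonds have come within 2 points of the class's median in eight of ten or more of the steps: so much to allow for on a next step of the class. At the more reliable ωB97M-V/def2-TZVP the median reaction energy for the Wolff rearrangement would be about -33 kcal/mol in place of -23.2 kcal/mol.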